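`C=[CH:8]C.[H]/N=[C:1](\N)[N:7](C)C`

Start with the ring of four atoms at the saddle point, C1, C8, H8 and N7, and with the reaction as drawn: `C=[CH:8]C.[H]/N=[C:1](\N)[N:7](C)C>>C[NH:7]C.[H]/N=[C:1](\N)[C:8](=C)C`. The class of this step gathers steps that start from two molecules, drawn from a public data set and recomputed at one level, in each of which, as here, a carbon-carbon bond forms, a hydrogen-nitrogen bond forms, a carbon-hydrogen bond breaks and a carbon-nitrogen bond breaks. The sorting looks at the changing bonds and at which of them share an atom, at nothing beyond in the molecules; the members hold up to 10 non-hydrogen atoms.

What do you have in front of you? On the left stand two small molecules. One is propene, and its reacting carbon is C8, the middle carbon of the chain. You can read three things at C8: a methyl group, a double bond to the methylene end, and the hydrogen H8. The other molecule is a guanidine. Its carbon C1 carries an imino group, an amino group and the nitrogen N7, and N7 carries two methyl groups. Where do the reacting atoms come from? Each molecule gives two of them: propene gives C8 and H8, the guanidine gives C1 and N7. Which bonds change? The two that break are those inside each pair: C8-H8 breaks, and N7-C1 breaks. The two that form run between the molecules: C1-C8 forms, and N7-H8 forms. What is new on the right? C1 now bears C8, in an amidine whose carbon carries an alkenyl group. N7 now bears the former H8, in dimethylamine.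

The two barriers told here count from the separated molecules; in this class two molecules meet at the saddle point; all at B3LYP-D3(BJ)/def2-SVP, geometries and harmonic frequencies too, as ideal gases at 298.15 K and 1 atm each. A Gibbs free energy of activation adds to the electronic barrier the changes in zero-point energy, thermal enthalpy and, times minus the temperature, entropy. The electronic barrier of this step, 68.6 kcal/mol, becomes 80.3 kcal/mol in free energy: the correction amounts to +11.7 kcal/mol. Taken alone the entropy term amounts to +12.6 kcal/mol; joining two freely moving molecules into one unit at the saddle point trades translation and rotation for vibration. In the 130 steps counted for this class the median correction is +9.7 kcal/mol, four in five from +8.3 kcal/mol to +11.2 kcal/mol; this step's correction lies over that range. For a further step of the class: its electronic barrier plus 9.7 kcal/mol, margin 1.5 kcal/mol: enough in at least four of five counted steps. Applied here the rule yields 78.3 kcal/mol, the calculation 80.3 kcal/mol; that leaves 2.0 kcal/mol, which is outside the margin.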